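The starting molecule is `CC[CH2:9][C:5]#[N:8]`: a three-carbon chain whose methylene end C9 is bonded to the carbon C5 of a cyano group, with N8 at the outer end of the triple bond. The product is `CC[CH2:9][N+:8]#[C-:5]`. The chain is unchanged, but now C9 is bonded to N8, N8 carries a formal positive charge, and C5 is terminal with a formal negative charge.

Which bonds have to change? Reading the two drawings side by side, C9-C5 breaks and C9-N8 forms. The triple bond between C5 and N8 is drawn triple on both sides. The whole event is written as `CC[CH2:9][C:5]#[N:8]>>CC[CH2:9][N+:8]#[C-:5]`.

What shape does the saddle point take? C9, C5 and N8 are the reacting atoms, and they form a ring of three atoms at the transition state: C9 is held between the two ends of the cyano unit while it passes from one to the other.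

How high is the pass? A convention is needed before an energy is named: energies are given in electronic energy at ωB97M-V/def2-TZVP//B3LYP-D3(BJ)/def2-SVP in the gas phase, unless something else is named, and a barrier is counted from the minimum at the reactant end of the path. For this rearrangement the calculation finds a barrier of 58.4 kcal/mol in electronic energy above the minimum at the reactant end of the path at ωB97M-V/def2-TZVP//B3LYP-D3(BJ)/def2-SVP in the gas phase.

Where does the product end lie against the starting nitrile? The optimised end points yield a reaction energy of 20.5 kcal/mol in electronic energy between the minima at the two ends of the path at ωB97M-V/def2-TZVP//B3LYP-D3(BJ)/def2-SVP in the gas phase. As for the place of the saddle point along the way, the transition state is central.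

How much of this can be had from related reactions alone, with nothing computed for the case itself? That calls for a class and for a statement of what belongs to it.

What makes these reactions one class: C9-N8 forms, and C9-C5 breaks; one reactant molecule; the data set of Grambow, Pattanaik and Green, computed anew at B3LYP-D3(BJ)/def2-SVP. Nothing else is shared by rule. The numbers of the class are counted over 49 of the reactions of this class from the data set of Grambow, Pattanaik and Green that we have computed anew, drawn by lot, each with a path of our own that joins its two ends.

Where do the barriers of that set lie? The anchor is a median barrier of the class of 58.4 kcal/mol in electronic energy above the minimum at the reactant end of the path. The spread around it is marked by a 10th-percentile barrier of the class of 50.4 kcal/mol and a 90th-percentile barrier of the class of 62.9 kcal/mol.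

What does the card say for the present nitrile when this reaction is kept out of the count? Here the class card's estimate of 58.4 kcal/mol for the barrier in electronic energy above the minimum at the reactant end of the path at ωB97M-V/def2-TZVP//B3LYP-D3(BJ)/def2-SVP in the gas phase, made without this reaction, came out exactly right. How reliable is such a figure over the set? The leave-one-out test of the card comes to a mean absolute error of 6.3 kcal/mol for the card's own estimate of the barrier in electronic energy (the median of the other members), each member left out in turn.

Can the geometry of the three-atom ring be had the same way? For the breaking bond the set shows a median C9-C5 length of 1.80 Å at the transition states of the class, between a 10th-percentile C9-C5 length of 1.69 Å and a 90th-percentile C9-C5 length of 2.01 Å.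

What does that give for the two bonds of this case? For the breaking bond, the class card's estimate of 1.80 Å for C9-C5 at the transition state, made without this reaction, came out 0.01 Å too short. For the forming bond, the class card's estimate of 1.85 Å for C9-N8 at the transition state, made without this reaction, came out 0.01 Å too short. The optimised saddle point itself has C9-N8 at 1.86 Å and C9-C5 at 1.81 Å at the transition state.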